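`[Cu:3]<-1(<-[P:1](C)(C)C)([B:2]2OCCO2)<-[CH2:4]=[CH:5]1c1c(OCC)nc(cc1N)C(NCc1ccc(cc1)S(=O)(=O)C)=O`

I begin with the organic partner, a vinyl pyridine, held side-on on Cu3 through its alkene, C4-C5. I write the whole step down: `[Cu:3]<-1(<-[P:1](C)(C)C)([B:2]2OCCO2)<-[CH2:4]=[CH:5]1c1c(OCC)nc(cc1N)C(NCc1ccc(cc1)S(=O)(=O)C)=O>>[Cu:3](<-[P:1](C)(C)C)[C@H:5]([CH2:4][B:2]1OCCO1)c1c(N)cc(nc1OCC)C(NCc1ccc(S(=O)(=O)C)cc1)=O`. The pyridine ring hangs on C5. The ring carbons on either side of that attachment carry an ethoxy group and an amino group. The ring nitrogen lies beside the ethoxy carbon, and its other neighbour carries an amide. The amide nitrogen leads to a benzyl group with a methyl sulfone at its end. What else sits on the metal? The ligands of Cu3 at the start include trimethylphosphine and a boryl group. B2 belongs to a dioxaborolane ring, and that ring travels whole through the step. Both geometries and energies come from the neural network potential OrbMol v2; OrbMol v2 approximates ωB97M-V/def2-TZVPD, and a small network trained at that level on similar steps corrected geometries and energies alike. Which atoms move? By the drawing, C4-B2 forms, and Cu3-B2 and Cu3-C4 break. What name do I give this event? In kind, the step is an insertion of an alkene into a copper-boron bond that leaves copper on the inner carbon. The final drawing shows an alkyl copper: Cu3 sits on C5, P1 stays on Cu3, and C5 is now a stereocentre carrying the pyridine ring. Which other regiochemistry do I set aside? The direction of addition was set by the drawing and not found by the calculation, and the direction that puts Cu3 on C4 is not covered here. Which spin state do I assign? All three points were treated as singlets. Where does this step stand in the larger chemistry? This is a single step of the cycle, from a complex taken as formed. What about the rest of the molecule? No other reactive group of the molecule was tried. Now I follow the shape, beginning with the bond that breaks at boron. In the starting form Cu3-B2 is 2.03 Å, at the top of the barrier 2.07 Å. What becomes of the metal's hold on C4? In the starting form Cu3-C4 is 2.06 Å, at the top of the barrier 2.01 Å, in the final form 3.05 Å. Does Cu3 keep its grip on C5? Cu3-C5 moves from 2.11 Å in the starting form to 2.01 Å at the top of the barrier and to 1.97 Å in the final form. What does the alkene do on the way? C5-C4 stands at 1.48 Å at the top of the barrier, against 1.38 Å in the starting form and 1.57 Å in the final form. And the phosphine? Cu3-P1 reads 2.17 Å at the top of the barrier, against 2.25 Å in the starting form and 2.20 Å in the final form. What can I say of the new bond? The saddle-point length of C4-B2 is left out, as the method fixes it less well. In the final form C4-B2 measures 1.55 Å. How do the energies run? Counting starts at the starting form, with gas-phase electronic energy. The path passes over a saddle point 19.2 kcal/mol above the start. A single initial conformer lies behind the barrier. Where does the path end? The second minimum sits 16.4 kcal/mol below the first. From that minimum I read off a barrier of 35.6 kcal/mol for the way back.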